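You start with three bonds in `CC(C)(C)C[C:1][Cl:8].CC[SiH3:9]>>CC[SiH2:9][C@@H:1](CC(C)(C)C)[Cl:8]`: C1-Si9 forms, C1-H9 forms, and Si9-H9 breaks. As drawn, from left to right, this step is an insertion of a singlet carbene into the Si-H bond of a hydrosilane. Now look at the neighbours. C1 bears Cl8 and a methylene group, and that methylene carries a tert-butyl group. Si9 bears an ethyl group and, besides H9, two further hydrogens. Partner A is `CC(C)(C)C[C:1][Cl:8]`, which bears C1 and Cl8, and partner B is `CC[SiH3:9]`, which bears H9 and Si9. What do you want to know about this step? How close do the three reacting atoms come at the saddle point? Has H9 begun to leave Si9 by then? Does either partner hand electrons to the other? What does it cost to bend each partner into shape?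

Take the geometry. The optimised saddle point has C1-Si9 at 2.57 Å and C1-H9 at 2.18 Å and Si9-H9 at 1.51 Å at the transition state. And where did the silicon-hydrogen bond start? The path opens with an Si9-H9 distance of 1.49 Å at the reactant end of the path. What are the new bonds heading for? At its other end, the path has a C1-Si9 distance of 1.92 Å at the product end of the path and a C1-H9 distance of 1.10 Å.

Distances alone leave open how far each bond has come, and for that you need a further measure: the charges are IAO charges and the bond orders are of Wiberg's kind, in the IAO basis, at B3LYP-D3(BJ)/def2-SVP. The bond order of C1-Si9 at the transition state, 0.21, is larger than that of C1-H9, 0.10. What about the hydrogen, the atom shared by two of the bonds? At the transition state, Si9-H9 and C1-H9 are about equally far along. Where on the path are you, then? On average the three forming and breaking bonds stand at 14% of their change in bond order at the transition state, and the saddle point is early.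

And the electrons? The calculation leaves a net charge of 0.01 e on partner A at the transition state and a net charge of -0.01 e on partner B at the transition state.

Now the energies: the setting, unless another is named: free energy (low modes after Grimme, 1 atm), ωB97M-V/def2-TZVP//B3LYP-D3(BJ)/def2-SVP, the gas phase, with a barrier measured from the separated molecules. Which partner costs you what? The electronic distortion energy of partner A at B3LYP-D3(BJ)/def2-SVP in the gas phase, 1.2 kcal/mol, is smaller than that of partner B, 2.6 kcal/mol. Between the bent partners, the calculation finds an electronic interaction energy of -7.6 kcal/mol between the two distorted partners at the transition state at B3LYP-D3(BJ)/def2-SVP in the gas phase. How high is the climb? In the calculation, the step faces a barrier that comes to 12.8 kcal/mol above the separated molecules, in free energy (low modes after Grimme, 1 atm) at ωB97M-V/def2-TZVP//B3LYP-D3(BJ)/def2-SVP in the gas phase. And where does it end? The computed step has a reaction energy that comes to -68.2 kcal/mol between the separate, relaxed molecules of the two sides, in free energy (low modes after Grimme, 1 atm) at ωB97M-V/def2-TZVP//B3LYP-D3(BJ)/def2-SVP in the gas phase.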